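A: On seeing the structures, the forecaster thought of a four-centre rearrangement with fragmentation. The reactant is `[H]/N=[C:8](/C)[N:4](N)[C:1](=C)[NH2:7]`, and the products are `[H]/N=[C:8](\C)[NH2:7]` and `C=[C:1]=[N:4]N`.

B: Read me the bonds off the drawing.

A: N7 is the amino nitrogen on C1. C8 is the carbon that bears the methyl group and the imine nitrogen. N4 is bonded to both carbons and carries a further amino group. C8-N7 forms, N4-C8 breaks and C1-N7 breaks. The reacting atoms C1, N7, C8 and N4 make a ring of four atoms at the transition state.

B: What did the forecaster make of that ring?

A: The forecaster reasoned that a thermal four-centre process of this kind should be costly. It reasoned that the migrating nitrogen would have to sit between two carbons with poor overlap. The forecaster thought the lone pairs on N4 and N7 would compensate only in part. It reasoned that the donor groups would stabilise positive charge at C1 and so should take something off the cost.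

B: And where did it place the transition state?

A: The forecaster judged the step to be uphill, since it mistakenly thought a conjugated amidine would be traded for a poorly stabilised cumulene; one product is still an amidine, and it is the enediamine unit that becomes the cumulene. The forecaster concluded that the transition state should look like the products. It expected both breaking bonds to be stretched, with C1-N7 expected to be the longer of the two.

B: Geometry, then. What does the saddle point look like?

A: The calculation gives lengths of 1.53 Å for C8-N7 and 2.13 Å for N4-C8 and 1.55 Å for C1-N7 at the transition state. For the two breaking bonds, C1-N7 at the transition state, 1.55 Å, is shorter than N4-C8, 2.13 Å.

B: Lengths are one measure. How are bond orders defined here?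

A: For that, bond orders are Wiberg bond orders in the IAO basis and charges are IAO charges, at B3LYP-D3(BJ)/def2-SVP on the data set's geometries. The calculation gives a bond order of 0.31 for N4-C8 at the transition state and a bond order of 0.79 for C1-N7.

B: And the new bond, and the bond that stays in the cumulene product?

A: The calculation gives a bond order of 0.84 for C8-N7 at the transition state and a bond order of 1.23 for N4-C1.

B: How far has each changing bond come?

A: On the breaking pair: N4-C8 has made 72% of its change in bond order, and C1-N7 has made 29% of its change in bond order. On the forming bond: C8-N7 has made 71% of its change in bond order. On the average: the three forming and breaking bonds have made 57% of their change in bond order on average.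

B: Where does the charge sit in the ring?

A: The calculation gives a charge of -0.41 e on N4 and a charge of 0.27 e on C8. It also gives a charge of 0.23 e on C1 and a charge of -0.26 e on N7.

B: Now the energies. Under which convention?

A: Throughout, the level is B3LYP-D3/TZVP in the gas phase and the energies are given in electronic energy, unless something else is named; a barrier is counted from the reactant as the data set optimised it on its own. The energies are the RGD1 data set's own, at B3LYP-D3/TZVP; the set assigned the saddle point to this reaction with a trained classifier and reports no path followed from it at a DFT level; bond orders and charges are ours, at B3LYP-D3(BJ)/def2-SVP on the data set's geometries.

B: How high is the climb?

A: The calculation gives a barrier of 61.0 kcal/mol in electronic energy at B3LYP-D3/TZVP in the gas phase (above the reactant as the data set optimised it on its own).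

B: And the two sides against each other?

A: The calculation gives a reaction energy of 18.5 kcal/mol in electronic energy at B3LYP-D3/TZVP in the gas phase (between the molecules of the two sides, each as the data set optimised it on its own). For the back reaction it gives a 42.4 kcal/mol reverse barrier in electronic energy at B3LYP-D3/TZVP in the gas phase (above the separate products, each as the data set optimised it on its own).

B: Then the guesses, one at a time. The barrier?

A: On the barrier: the blind forecast of 46.0 kcal/mol for the barrier in electronic energy at B3LYP-D3/TZVP in the gas phase (above the reactant as the data set optimised it on its own) came out 15.0 kcal/mol too low.

B: The bond from N4 to C8?

A: On that length: the blind forecast of 1.80 Å for N4-C8 at the transition state came out 0.33 Å too short.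

B: The bond from C1 to N7?

A: On that length: the forecast of 1.90 Å for C1-N7 came out 0.35 Å too long.

B: And the position of the transition state?

A: On the position: the blind forecast that the transition state would be late does not hold: the transition state is central.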